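The forecaster could see the drawn structures, the list of bonds that change, and the method that was to be applied. It could see no energy, no length and no bond order from the calculation.

What do the structures show? The reactant is `C[CH:7](C)[O:8][C@@H:6](C)[O:5]O`. In it C6 carries a methyl group and two oxygen atoms, O8 and O5. O8 is bonded to C7, the central carbon of an isopropyl group, and O5 is the inner oxygen of a hydroperoxy group. The products are `C[CH:6]=[O:8]` and `C[CH:7](C)[O:5]O`. To get from one side to the other, C7-O5 forms, C7-O8 breaks and C6-O5 breaks, while C6-O8 rises to a double bond. The reacting atoms C6, O8, C7 and O5 form a ring of four atoms at the transition state.

How did the forecaster reason toward the barrier? The forecaster pictured an alkyl group passed from one oxygen to the other across that ring. It reasoned that such a shift should be costly, because the migrating carbon would have to keep partial bonds to both oxygens at once. The forecaster thought that two things would ease the cost. It argued that the two methyl groups on C7 should support cation-like character there, and that the emerging carbonyl group should support alkoxide-like character on O8. From these points the forecaster concluded that the barrier would exceed that of pericyclic processes with six centres without being extreme.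

What did it expect of the geometry? The forecaster assumed an arrangement like an ion pair, in which both breaking bonds should be stretched to comparable lengths. It expected C7-O8 to be slightly the longer of the two, and it reasoned that the forming C7-O5 bond would assist that cleavage. The forecaster judged that bonds would form and break to comparable extents, so the transition state should lie centrally between reactant and products.

How long is C7-O8 at the saddle point? The reactant minimum has C7-O8 at 1.44 Å at the reactant end of the path, and the optimised saddle point has C7-O8 at 2.36 Å at the transition state. On this length, the forecast of 2.10 Å for C7-O8 is 0.26 Å shorter than the calculated value.

What about the other breaking bond? The path starts with C6-O5 at 1.44 Å at the reactant end of the path and reaches C6-O5 at 1.56 Å at the transition state. The forecast of 2.05 Å for C6-O5 is 0.49 Å longer than the calculated value.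

Where does the new bond stand? The calculation places C7-O5 at 2.17 Å, against C7-O5 at 1.44 Å at the product end of the path.

How far has each bond come? For what follows, charges are IAO charges and bond orders are Wiberg bond orders in the IAO basis, at B3LYP-D3(BJ)/def2-SVP. By this count C7-O8 has covered 68% of the way to its product bond order at the transition state, whereas C7-O5 has covered 30% of the way to its product bond order. For the third bond, C6-O5 has covered 23% of the way to its product bond order. The bonds have thus formed and broken less evenly than the forecaster expected, with C7-O8 well ahead of the others. The fourth side of the ring appears as C6-O8 with a bond order of 1.29. As for the sequence, along the path C7-O5 lags behind C7-O8, and along the path C7-O8 changes before C6-O5. Moreover, the path runs in one stage.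

Where on the path does the transition state lie? On average the three forming and breaking bonds stand at 41% of their change in bond order at the transition state. Regarding its position, the blind forecast that the transition state would be central holds: the transition state is central.

How high is the climb? For the energies, the level is ωB97M-V/def2-TZVP//B3LYP-D3(BJ)/def2-SVP in the gas phase and the energies are given in electronic energy, unless something else is named; a barrier is counted from the minimum at the reactant end of the path. The two ends of the path are separated by a 3.7 kcal/mol reaction energy in electronic energy between the minima at the two ends of the path at ωB97M-V/def2-TZVP//B3LYP-D3(BJ)/def2-SVP in the gas phase. The passage through the four-membered ring has a barrier in electronic energy above the minimum at the reactant end of the path at ωB97M-V/def2-TZVP//B3LYP-D3(BJ)/def2-SVP in the gas phase that comes to 68.8 kcal/mol. In terms of height, the blind forecast of 40.0 kcal/mol for the barrier in electronic energy above the minimum at the reactant end of the path at ωB97M-V/def2-TZVP//B3LYP-D3(BJ)/def2-SVP in the gas phase lies 28.8 kcal/mol under the calculated value.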